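Two molecules, the diene `Cl[C:8]1=[CH:6]C[CH:4]=[CH:2]1` and the aldehyde `C1COC([CH:3]=[O:7])O1`, can meet in four ways, and all four paths set out from this same pair. The diene is a five-membered ring with chlorine on C8; C4 and C6 are its two ends, each joined to the ring's methylene carbon, and the aldehyde brings C3 and O7 to them. One of the four reactions, as drawn, is `Cl[C:8]1=[CH:6]C[CH:4]=[CH:2]1.C1COC([CH:3]=[O:7])O1>>Cl[C:8]1=[CH:2][C@H:4]2C[C@@H:6]1[O:7][C@@H:3]2C1OCCO1`. In the para paths, C4-C3 and C6-O7 form. The meta paths pair the atoms the other way round: C6-C3 and C4-O7 form. Beyond these two new bonds the drawn change is shared: C3-O7 drops to a single bond, C2-C4 and C6-C8 each drop to a single bond, and C2-C8 rises to a double bond. At each transition state the reacting atoms form a ring of six atoms. Each pairing goes by two names, exo and endo, and the products differ in their drawn stereochemistry: the exo para path ends in `ClC1=C[C@H]2C[C@@H]1O[C@@H]2C1OCCO1`, the endo para path in `ClC1=C[C@@H]2C[C@H]1O[C@@H]2C1OCCO1`, the exo meta path in `ClC1=C[C@@H]2C[C@H]1[C@@H](C1OCCO1)O2` and the endo meta path in `ClC1=C[C@@H]2C[C@H]1[C@H](C1OCCO1)O2`.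

How far have the two new bonds come at each transition state, and which of them has come further? How high does each path reach above the separated molecules, and does the choice between para and meta, or between exo and endo, make any difference to the barrier?

Consider the transition states first. The charges are IAO charges and the bond orders are of Wiberg's kind, in the IAO basis, at B3LYP-D3(BJ)/def2-SVP. Along the para pairing, the optimised structures have lengths of 1.94 Å for C4-C3 and 2.16 Å for C6-O7 at the transition state of the exo para path and lengths of 1.93 Å for C4-C3 and 2.15 Å for C6-O7 at the transition state of the endo para path. Along the meta pairing, the calculation finds lengths of 1.90 Å for C6-C3 and 2.22 Å for C4-O7 at the transition state of the exo meta path and lengths of 1.92 Å for C6-C3 and 2.19 Å for C4-O7 at the transition state of the endo meta path.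

How high do the four saddle points stand? Unless something else is named, an energy here is an electronic energy at ωB97M-V/def2-TZVP on geometries from B3LYP-D3(BJ)/def2-SVP in the gas phase and a barrier is counted from the separated molecules. In rising order of the barrier in electronic energy above the separated molecules at ωB97M-V/def2-TZVP//B3LYP-D3(BJ)/def2-SVP in the gas phase: the endo meta path, 13.7 kcal/mol, and the exo meta path, 13.8 kcal/mol, and the endo para path, 14.5 kcal/mol, about the same; the exo para path, 16.5 kcal/mol. The two meta paths stand side by side here: the barrier in electronic energy above the separated molecules at ωB97M-V/def2-TZVP//B3LYP-D3(BJ)/def2-SVP in the gas phase of the exo meta path and that of the endo meta path lie 0.1 kcal/mol apart, which counts as about the same. The endo meta path and the exo meta path lie too close to name a winner. Across the pairings, the barrier in electronic energy above the separated molecules at ωB97M-V/def2-TZVP//B3LYP-D3(BJ)/def2-SVP in the gas phase of the endo meta path and that of the endo para path lie 0.8 kcal/mol apart, which counts as about the same. With the exo para path in view, the barrier in electronic energy above the separated molecules at ωB97M-V/def2-TZVP//B3LYP-D3(BJ)/def2-SVP in the gas phase of the exo para path lies 2.8 kcal/mol above that of the endo meta path.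

Which of the two new bonds has come further on each path? On the para side, at the transition state of the exo para path, C6-O7 is less advanced than C4-C3, and C4-C3 is further along than C6-O7 at the transition state of the endo para path. On the meta side, at the transition state of the exo meta path, C4-O7 is less advanced than C6-C3, and at the transition state of the endo meta path, C4-O7 is less advanced than C6-C3. And the position of each saddle point along its path? The transition state is central in all four paths.

The oxygen of the aldehyde can be followed across the series as well. On the para side the calculation places a charge of -0.49 e on O7 at the transition state of the exo para path and a charge of -0.49 e on O7 at the transition state of the endo para path. On the meta side the same atom carries a charge of -0.51 e on O7 at the transition state of the exo meta path and a charge of -0.50 e on O7 at the transition state of the endo meta path. Turning to the products, in rising order of the reaction energy in electronic energy between the separate, relaxed molecules of the two sides at ωB97M-V/def2-TZVP//B3LYP-D3(BJ)/def2-SVP in the gas phase: the exo meta path, -17.4 kcal/mol, and the endo para path, -16.8 kcal/mol, and the exo para path, -16.8 kcal/mol, and the endo meta path, -16.5 kcal/mol, about the same.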